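`Cc1ccc([N+:10](=[CH2:5])[CH-:3]/[CH:1]=[CH:9]\[CH3:6])cc1`

How high is the barrier for moving H6 in this molecule, and how far does that number differ from one level of theory to another?

Take the bonds that have to change: H6-C5 forms and H6-C6 breaks, in this reaction: `Cc1ccc([N+:10](=[CH2:5])[CH-:3]/[CH:1]=[CH:9]\[CH3:6])cc1>>Cc1ccc([N:10]([CH3:5])/[CH:3]=[CH:1]\[CH:9]=[CH2:6])cc1`. As drawn, from left to right, this step is a [1,6] shift of hydrogen from a methyl group, cis to the dipole on the far carbon of the vinyl group, to the methylene end of a vinyl azomethine ylide, giving an N-methyl-1-aminodiene. Now read the drawing along the chain. On the left, N10 carries the positive charge and a double bond to C5, while C3 carries the negative charge. C1 and C9 are joined by a double bond, and C6 is the methyl carbon at the end of the chain. On the right, both formal charges are gone. N10-C5 drops to a single bond, and C5 is now a methyl group on N10. C1-C3 rises to a double bond, C9-C1 drops to a single bond, and C6-C9 rises to a double bond, so the chain ends as a diene attached to N10 through C3. The ring on N10 is drawn alike on both sides.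

Two questions stand open. How much energy does it take to carry H6 across from C6 to C5, and how much comes back in the product? And how far do those numbers differ from level to level?

The saddle point and the minima on both sides were optimised at B3LYP-D3(BJ)/def2-SVP, and we begin there. What follows is electronic energy at B3LYP-D3(BJ)/def2-SVP in the gas phase, with each barrier counted from the reactant at its lowest located minimum, wherever nothing else is named. On these structures, the step has to cross a 5.3 kcal/mol barrier at B3LYP-D3(BJ)/def2-SVP in the gas phase, in electronic energy, above the reactant at its lowest located minimum. It closes with a -24.5 kcal/mol reaction energy at B3LYP-D3(BJ)/def2-SVP in the gas phase, in electronic energy, between the reactant and the product, each at its lowest located minimum.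

Every other level here is a single point on those geometries. What does B3LYP/def2-SVP give? The step now has a 7.4 kcal/mol barrier at B3LYP/def2-SVP//B3LYP-D3(BJ)/def2-SVP in the gas phase, in electronic energy, above the reactant at its lowest located minimum. The far end of the path lies at a -24.0 kcal/mol reaction energy at B3LYP/def2-SVP//B3LYP-D3(BJ)/def2-SVP in the gas phase, in electronic energy, between the reactant and the product, each at its lowest located minimum. In electronic energy in the gas phase, the change from B3LYP-D3(BJ)/def2-SVP to B3LYP/def2-SVP//B3LYP-D3(BJ)/def2-SVP raises the barrier, counted from the reactant at its lowest located minimum, by 2.1 kcal/mol.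

The next two levels differ in basis set. What comes out at M06-2X/6-31G(d)? The calculation arrives at a 5.9 kcal/mol barrier at M06-2X/6-31G(d)//B3LYP-D3(BJ)/def2-SVP in the gas phase, in electronic energy, above the reactant at its lowest located minimum. The product side stands at a -28.4 kcal/mol reaction energy at M06-2X/6-31G(d)//B3LYP-D3(BJ)/def2-SVP in the gas phase, in electronic energy, between the reactant and the product, each at its lowest located minimum. In electronic energy in the gas phase, the change from B3LYP-D3(BJ)/def2-SVP to M06-2X/6-31G(d)//B3LYP-D3(BJ)/def2-SVP moves the barrier, counted from the reactant at its lowest located minimum, by 0.6 kcal/mol: the two values count as about the same.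

And at M06-2X/def2-TZVP? Here the hydrogen transfer has a 7.9 kcal/mol barrier at M06-2X/def2-TZVP//B3LYP-D3(BJ)/def2-SVP in the gas phase, in electronic energy, above the reactant at its lowest located minimum. The step ends with a -27.5 kcal/mol reaction energy at M06-2X/def2-TZVP//B3LYP-D3(BJ)/def2-SVP in the gas phase, in electronic energy, between the reactant and the product, each at its lowest located minimum. In electronic energy in the gas phase, the change from B3LYP-D3(BJ)/def2-SVP to M06-2X/def2-TZVP//B3LYP-D3(BJ)/def2-SVP raises the barrier, counted from the reactant at its lowest located minimum, by 2.6 kcal/mol.

Two levels remain, and both use the def2-TZVP basis named above. What does ωB97X-D/def2-TZVP say? It assigns the step a 7.1 kcal/mol barrier at ωB97X-D/def2-TZVP//B3LYP-D3(BJ)/def2-SVP in the gas phase, in electronic energy, above the reactant at its lowest located minimum. For the whole step it has a -27.2 kcal/mol reaction energy at ωB97X-D/def2-TZVP//B3LYP-D3(BJ)/def2-SVP in the gas phase, in electronic energy, between the reactant and the product, each at its lowest located minimum. In electronic energy in the gas phase, the change from B3LYP-D3(BJ)/def2-SVP to ωB97X-D/def2-TZVP//B3LYP-D3(BJ)/def2-SVP raises the barrier, counted from the reactant at its lowest located minimum, by 1.8 kcal/mol.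

Finally, what of ωB97M-V/def2-TZVP? The saddle point there comes out as a 7.5 kcal/mol barrier at ωB97M-V/def2-TZVP//B3LYP-D3(BJ)/def2-SVP in the gas phase, in electronic energy, above the reactant at its lowest located minimum. The product comes with a -28.4 kcal/mol reaction energy at ωB97M-V/def2-TZVP//B3LYP-D3(BJ)/def2-SVP in the gas phase, in electronic energy, between the reactant and the product, each at its lowest located minimum. In electronic energy in the gas phase, the change from B3LYP-D3(BJ)/def2-SVP to ωB97M-V/def2-TZVP//B3LYP-D3(BJ)/def2-SVP raises the barrier, counted from the reactant at its lowest located minimum, by 2.2 kcal/mol.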